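`C[C:3]1=[CH:2][C:5](=O)[C@H:4]1C1CCCC1`

A methyl group sits on C3 and a cyclopentyl group on C4, while C5 carries the carbonyl oxygen and C2 bears one hydrogen. The step as drawn is `C[C:3]1=[CH:2][C:5](=O)[C@H:4]1C1CCCC1>>C/[C:3]([CH:2]=[C:5]=O)=[CH:4]\C1CCCC1`. As drawn, from left to right, this step is an electrocyclic ring opening of a cyclobutenone to a vinylketene. Reading the two sides against each other, C5-C4 breaks, C5-C2 rises to a double bond, C3-C4 rises to a double bond, and C2-C3 drops to a single bond.

The forecaster expected the small ring to release tension as C5-C4 stretches. The forecaster reasoned that this release should keep the barrier down despite the break of a sigma bond. The alkyl group on C4 was thought to rotate outward and ease the climb somewhat. The methyl group on C3 should have no great effect on the barrier. The forecaster judged the ketene group less comfortable than the conjugated ring. The released tension should therefore be largely paid back in the product. The forecaster expected a reaction energy close to flat and slightly uphill in electronic energy.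

For the numbers that follow, energies are given in electronic energy at ωB97M-V/def2-TZVP//B3LYP-D3(BJ)/def2-SVP in the gas phase, unless something else is named, and a barrier is counted from the reactant at its lowest located minimum. The calculation gives a barrier of 29.2 kcal/mol in electronic energy above the reactant at its lowest located minimum at ωB97M-V/def2-TZVP//B3LYP-D3(BJ)/def2-SVP in the gas phase. The blind forecast of 29.0 kcal/mol for the barrier in electronic energy above the reactant at its lowest located minimum at ωB97M-V/def2-TZVP//B3LYP-D3(BJ)/def2-SVP in the gas phase came out 0.2 kcal/mol too low, which counts as a hit.

The saddle point can be quoted in several kinds of energy. Vibration enters with a barrier of 27.0 kcal/mol in electronic energy with zero-point energy above the reactant at its lowest located minimum at ωB97M-V/def2-TZVP//B3LYP-D3(BJ)/def2-SVP in the gas phase. Thermal terms then bring a barrier of 27.4 kcal/mol in enthalpy above the reactant at its lowest located minimum at ωB97M-V/def2-TZVP//B3LYP-D3(BJ)/def2-SVP in the gas phase. The next entry is a barrier of 25.3 kcal/mol in free energy (harmonic, 1 atm) above the reactant at its lowest located minimum at ωB97M-V/def2-TZVP//B3LYP-D3(BJ)/def2-SVP in the gas phase. The treatment of the low modes then gives a barrier of 26.2 kcal/mol in free energy (low modes after Grimme, 1 atm) above the reactant at its lowest located minimum at ωB97M-V/def2-TZVP//B3LYP-D3(BJ)/def2-SVP in the gas phase. The standard state of a free energy for dissolved species is the fixed concentration to which each species is referred, in place of a fixed pressure. On that reference the harmonic treatment has a barrier of 25.3 kcal/mol in free energy (harmonic, 1 M) above the reactant at its lowest located minimum at ωB97M-V/def2-TZVP//B3LYP-D3(BJ)/def2-SVP in the gas phase. The Grimme treatment has a barrier of 26.2 kcal/mol in free energy (low modes after Grimme, 1 M) above the reactant at its lowest located minimum at ωB97M-V/def2-TZVP//B3LYP-D3(BJ)/def2-SVP in the gas phase.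

The geometries can also be kept while the method of the energy is exchanged. On the geometries optimised at B3LYP-D3(BJ)/def2-SVP, the saddle point's and those of the minima on both sides, the barrier in electronic energy above the reactant at its lowest located minimum in the gas phase comes to 26.7 kcal/mol at B3LYP-D3(BJ)/def2-SVP, 30.4 kcal/mol at M06-2X/6-31G(d), 29.3 kcal/mol at PBE0-D3(BJ)/def2-SVP, 30.1 kcal/mol at ωB97X-D/6-311+G(d,p) and 29.2 kcal/mol at ωB97M-V/def2-TZVP. Taking the methods in turn, going from B3LYP-D3(BJ)/def2-SVP to M06-2X/6-31G(d)//B3LYP-D3(BJ)/def2-SVP, in electronic energy in the gas phase, raises the barrier, counted from the reactant at its lowest located minimum, by 3.8 kcal/mol. Next, going from B3LYP-D3(BJ)/def2-SVP to PBE0-D3(BJ)/def2-SVP//B3LYP-D3(BJ)/def2-SVP, in electronic energy in the gas phase, raises the barrier, counted from the reactant at its lowest located minimum, by 2.7 kcal/mol. Finally, going from B3LYP-D3(BJ)/def2-SVP to ωB97X-D/6-311+G(d,p)//B3LYP-D3(BJ)/def2-SVP, in electronic energy in the gas phase, raises the barrier, counted from the reactant at its lowest located minimum, by 3.4 kcal/mol.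

Continuum solvent comes last: going from the gas phase to a conductor-like polarizable continuum model of acetonitrile at B3LYP-D3(BJ)/def2-SVP, in electronic energy, raises the barrier, counted from the reactant at its lowest located minimum, by 1.3 kcal/mol. Beside it, going from the gas phase to the SMD (solvation model based on density) continuum model of acetonitrile at B3LYP-D3(BJ)/def2-SVP, in electronic energy, raises the barrier, counted from the reactant at its lowest located minimum, by 1.3 kcal/mol. Turning to the second solvent, going from the gas phase to a conductor-like polarizable continuum model of toluene at B3LYP-D3(BJ)/def2-SVP, in electronic energy, moves the barrier, counted from the reactant at its lowest located minimum, by 0.7 kcal/mol, which counts as about the same. In parallel, going from the gas phase to the SMD (solvation model based on density) continuum model of toluene at B3LYP-D3(BJ)/def2-SVP, in electronic energy, moves the barrier, counted from the reactant at its lowest located minimum, by 0.7 kcal/mol, which counts as about the same.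

There remains the end of the step. The path has a 1.5 kcal/mol reaction energy in electronic energy between the minima at the two ends of the path at B3LYP-D3(BJ)/def2-SVP in the gas phase. It also has a 3.0 kcal/mol reaction energy in electronic energy between the minima at the two ends of the path at ωB97M-V/def2-TZVP//B3LYP-D3(BJ)/def2-SVP in the gas phase. The step shows a 1.8 kcal/mol reaction energy in electronic energy between the separate, relaxed molecules of the two sides at ωB97M-V/def2-TZVP//B3LYP-D3(BJ)/def2-SVP in the gas phase. The blind forecast of 1.0 kcal/mol for the reaction energy in electronic energy between the separate, relaxed molecules of the two sides at ωB97M-V/def2-TZVP//B3LYP-D3(BJ)/def2-SVP in the gas phase came out 0.8 kcal/mol too low, which counts as a hit.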